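The ring in which the bonds change holds six reacting atoms at the saddle point, and the reaction `CO[C:6]([CH:5]=[CH2:9])=[CH2:7].O=[N+]([O-])/[CH:4]=[CH:3]/C(F)(F)F>>CO[C:6]1=[CH:5][CH2:9][C@@H:3](C(F)(F)F)[C@H:4]([N+](=O)[O-])[CH2:7]1` names them: C9, C5, C6 and C7 belong to one molecule, C3 and C4 to the other. The step drawn here, read from left to right, is a Diels-Alder reaction. The methoxy group stands on C6, the nitro group on C4 and the trifluoromethyl group on C3. C9-C3 forms, and in the same step C7-C4 forms. C5-C6 rises to a double bond. C9-C5 drops to a single bond, C6-C7 drops to a single bond, and C3-C4 drops to a single bond. The product `CO[C:6]1=[CH:5][CH2:9][C@@H:3](C(F)(F)F)[C@H:4]([N+](=O)[O-])[CH2:7]1` is a ring of six carbon atoms with the methoxy group still on C6.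

The transition state of this step has the exo shape. The saddle point and the minima on both sides were optimised at B3LYP-D3(BJ)/def2-SVP in the gas phase, and every other level named below is a single point on those structures. How far does the barrier differ from level to level? And what becomes of the reaction energy? The level is B3LYP-D3(BJ)/def2-SVP in the gas phase, the energies are given in electronic energy and a barrier is counted from the separated molecules, unless something else is named.

The basis set alone comes up for comparison. With B3LYP-D3(BJ)/def2-SVP as the reference, B3LYP-D3(BJ)/def2-TZVP//B3LYP-D3(BJ)/def2-SVP gives a barrier, counted from the separated molecules, that is 5.1 kcal/mol higher, in electronic energy in the gas phase. Next is the dispersion term, with the basis set kept. At B3LYP-D3(BJ)/def2-SVP, in electronic energy, the D3(BJ) dispersion term lowers the barrier, counted from the separated molecules, by 10.5 kcal/mol. A further level leaves out the dispersion term and has another basis set. With B3LYP-D3(BJ)/def2-SVP as the reference, B3LYP/6-31G(d)//B3LYP-D3(BJ)/def2-SVP gives a barrier, counted from the separated molecules, that is 9.8 kcal/mol higher, in electronic energy in the gas phase. The remaining level has another functional as well as another basis set. With B3LYP-D3(BJ)/def2-SVP as the reference, M06-2X/6-31G(d)//B3LYP-D3(BJ)/def2-SVP gives a barrier, counted from the separated molecules, that is 2.2 kcal/mol higher, in electronic energy in the gas phase.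

What are the barriers themselves? The geometry's own level assigns the saddle point a 5.3 kcal/mol barrier at B3LYP-D3(BJ)/def2-SVP in the gas phase, in electronic energy, above the separated molecules. Next in the same order stands a 10.4 kcal/mol barrier at B3LYP-D3(BJ)/def2-TZVP//B3LYP-D3(BJ)/def2-SVP in the gas phase, in electronic energy, above the separated molecules. The saddle point then carries a 15.8 kcal/mol barrier at B3LYP/def2-SVP//B3LYP-D3(BJ)/def2-SVP in the gas phase, in electronic energy, above the separated molecules. Third in the order comes a 15.1 kcal/mol barrier at B3LYP/6-31G(d)//B3LYP-D3(BJ)/def2-SVP in the gas phase, in electronic energy, above the separated molecules. The closing value is a 7.5 kcal/mol barrier at M06-2X/6-31G(d)//B3LYP-D3(BJ)/def2-SVP in the gas phase, in electronic energy, above the separated molecules.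

Now the two ends of the path. The step as drawn carries a reaction energy of -54.8 kcal/mol at B3LYP-D3(BJ)/def2-SVP in the gas phase, in electronic energy, between the separate, relaxed molecules of the two sides. In the same order of levels, the same minima give a reaction energy of -45.6 kcal/mol at B3LYP-D3(BJ)/def2-TZVP//B3LYP-D3(BJ)/def2-SVP in the gas phase, in electronic energy, between the separate, relaxed molecules of the two sides. Next comes a reaction energy of -46.2 kcal/mol at B3LYP/def2-SVP//B3LYP-D3(BJ)/def2-SVP in the gas phase, in electronic energy, between the separate, relaxed molecules of the two sides. Then stands a reaction energy of -46.0 kcal/mol at B3LYP/6-31G(d)//B3LYP-D3(BJ)/def2-SVP in the gas phase, in electronic energy, between the separate, relaxed molecules of the two sides. The closing value is a reaction energy of -60.9 kcal/mol at M06-2X/6-31G(d)//B3LYP-D3(BJ)/def2-SVP in the gas phase, in electronic energy, between the separate, relaxed molecules of the two sides. Outside that comparison, ωB97M-V/def2-TZVP, which benchmarks usually find more accurate, gives this step a barrier of 13.4 kcal/mol and a reaction energy of -54.9 kcal/mol on the same geometries.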